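`C/[N+:6]([O-:4])=[CH:1]/C1CC1.C[C:8]#[C:7]C=O`

I have to make C1-C8 and O4-C7 in `C/[N+:6]([O-:4])=[CH:1]/C1CC1.C[C:8]#[C:7]C=O>>C[N:6]1[O:4][C:7](C=O)=[C:8](C)[C@H:1]1C1CC1`. C1 is the carbon that carries the cyclopropyl ring. O4 is the oxygen on N6, and N6 carries a methyl group. C7 carries the formyl group and C8 carries the other methyl group. C1-N6 drops to a single bond. C8-C7 is a triple bond on the left and a double bond in the product. N6, O4, C7, C8 and C1 make up the new ring of five atoms.

As drawn, from left to right, this step is a 1,3-dipolar cycloaddition of a nitrone to an alkyne.

Now the height of the saddle point. How high is it? And which of its several values do I mean when I say the barrier? I take them one at a time, and I fix my convention now: unless something else is named, barriers are counted from the separated molecules and given in electronic energy, in the gas phase, at ωB97M-V/def2-TZVP//B3LYP-D3(BJ)/def2-SVP.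

On that footing the step has a barrier that comes to 12.7 kcal/mol above the separated molecules, in electronic energy at ωB97M-V/def2-TZVP//B3LYP-D3(BJ)/def2-SVP in the gas phase.

I start from that bare value and go on term by term. What does zero-point energy do to the height? With that term in place I write down a barrier that comes to 14.1 kcal/mol above the separated molecules, in electronic energy with zero-point energy at ωB97M-V/def2-TZVP//B3LYP-D3(BJ)/def2-SVP in the gas phase.

And enthalpy? Here the step shows a barrier that comes to 13.4 kcal/mol above the separated molecules, in enthalpy at ωB97M-V/def2-TZVP//B3LYP-D3(BJ)/def2-SVP in the gas phase.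

Next, what does the free energy say? In the harmonic treatment the calculation places the saddle point at a barrier that comes to 27.9 kcal/mol above the separated molecules, in free energy (harmonic, 1 atm) at ωB97M-V/def2-TZVP//B3LYP-D3(BJ)/def2-SVP in the gas phase.

Does the treatment of the low modes shift that value? I switch to it and note a barrier that comes to 27.8 kcal/mol above the separated molecules, in free energy (low modes after Grimme, 1 atm) at ωB97M-V/def2-TZVP//B3LYP-D3(BJ)/def2-SVP in the gas phase.

One choice remains, the standard state. A standard state is the reference concentration at which every dissolved species is counted in a free energy. With that reference, the harmonic treatment gives a barrier that comes to 26.0 kcal/mol above the separated molecules, in free energy (harmonic, 1 M) at ωB97M-V/def2-TZVP//B3LYP-D3(BJ)/def2-SVP in the gas phase. The low modes after Grimme give a barrier that comes to 25.9 kcal/mol above the separated molecules, in free energy (low modes after Grimme, 1 M) at ωB97M-V/def2-TZVP//B3LYP-D3(BJ)/def2-SVP in the gas phase.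

Now I go to the end of the path, where the ring stands finished.

The step has a reaction energy of -41.1 kcal/mol between the minima at the two ends of the path, in electronic energy at ωB97M-V/def2-TZVP//B3LYP-D3(BJ)/def2-SVP in the gas phase.

The calculation also has a reaction energy of -36.8 kcal/mol between the minima at the two ends of the path, in electronic energy at B3LYP-D3(BJ)/def2-SVP in the gas phase.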